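Bonds to make, reading `C1[CH:8]=[CH:7][CH:4]=[CH:3]1.C[CH:2]=[S:9]>>C[C@@H:2]1[C@@H:8]2C[C@@H:3]([CH:4]=[CH:7]2)[S:9]1`: C8-C2 and C3-S9. Bonds to break outright: none, as drawn. Two new bonds, then, and no atom leaves. I take the two molecules in turn.

The diene is `C1[CH:8]=[CH:7][CH:4]=[CH:3]1`. Its double bonds are C8-C7 and C4-C3, and its two ends are C8 and C3. The remaining ring atom is a methylene carbon. The dienophile is `C[CH:2]=[S:9]`. Its double bond joins C2 to S9, and C2 carries the methyl group.

Now I follow the drawing around. C8-C7 drops to a single bond. C4-C3 drops to a single bond. C2-S9 drops to a single bond. C7-C4 rises to a double bond. I check each new neighbour. S9 ends up bonded to C2 and C3. C2 ends up bonded to S9, C8 and the methyl carbon. The six atoms C2, S9, C3, C4, C7 and C8 make a new ring in the product. The methylene carbon now bridges C8 and C3.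

So where is the fork? The connections give me none. Both paths make C8-C2 and C3-S9. They go by two names, exo and endo, and the names refer to the methyl group on C2. The exo path ends in `C[C@H:2]1[S:9][C@@H:3]2[CH:4]=[CH:7][C@H:8]1C2`. The endo path ends in `C[C@H:2]1[S:9][C@H:3]2[CH:4]=[CH:7][C@@H:8]1C2`. I compare the two drawings. Same atoms, same connections, and stereo marks at C2, C8 and C3 in each. The two products are stereoisomers. In both transition states the reacting atoms form a ring of six atoms.

That leaves me with open questions. Where on its path does each transition state sit? How high is each barrier? Does either path stand apart from the other? And what do the two new bonds look like at each saddle point?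

I begin with position along the path, and for that I need a measure of bond change: the bond orders are of Wiberg's kind, in the IAO basis, at B3LYP-D3(BJ)/def2-SVP. Where do the two saddle points fall? The transition state is early in both paths.

Now I turn to energies. What follows is electronic energy at ωB97M-V/def2-TZVP on geometries from B3LYP-D3(BJ)/def2-SVP in the gas phase wherever nothing else is named, with each barrier counted from the separated molecules. Each path has its barrier, and I set the two next to each other: the barrier in electronic energy above the separated molecules at ωB97M-V/def2-TZVP//B3LYP-D3(BJ)/def2-SVP in the gas phase on the endo path, 6.2 kcal/mol, and that on the exo path, 7.2 kcal/mol, are about the same. I want the gap as one figure. The barrier in electronic energy above the separated molecules at ωB97M-V/def2-TZVP//B3LYP-D3(BJ)/def2-SVP in the gas phase of the exo path and that of the endo path lie 1.0 kcal/mol apart, which counts as about the same. I commit to the verdict here: the endo path and the exo path lie too close to name a winner.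

What sets the two transition states apart? I go to the new bonds, both their lengths and their progress. The two paths are about the same in the C8-C2 distance, the C3-S9 distance, the share of its change in bond order that C8-C2 has made and the share of its change in bond order that C3-S9 has made, all at the transition state.

Next I return to the two stereoisomers I drew at the start. How do the products compare? The reaction energy in electronic energy between the separate, relaxed molecules of the two sides at ωB97M-V/def2-TZVP//B3LYP-D3(BJ)/def2-SVP in the gas phase on the endo path, -32.1 kcal/mol, and that on the exo path, -31.9 kcal/mol, are about the same.

One question stays open: what do the two barriers look like at the level that supplied the geometries? The barrier in electronic energy above the separated molecules at B3LYP-D3(BJ)/def2-SVP in the gas phase on the exo path, 1.9 kcal/mol, is higher than that on the endo path, 0.8 kcal/mol.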